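`N#C[C:5]#[N+:2][O-:1].COC[C:3](C(C)(C)C)=[S:9]`

On the left of the step stand two small molecules, and their substituents can be read directly from the drawing. C5 carries the cyano group and is triply bonded to N2, which carries a formal positive charge; N2 is bonded to O1, which carries a formal negative charge. In the partner, C3 is doubly bonded to S9 and bears a tert-butyl group and a methoxymethyl group, so neither of its substituents is a hydrogen atom. The step as drawn is `N#C[C:5]#[N+:2][O-:1].COC[C:3](C(C)(C)C)=[S:9]>>COC[C@:3]1(C(C)(C)C)[O:1][N:2]=[C:5](C#N)[S:9]1`. Two bonds form, C5-S9 and O1-C3, while C5-N2 drops to a double bond and S9-C3 drops to a single bond. The product holds a five-membered ring made of C3, O1, N2, C5 and S9, with the cyano group still on C5 and both original groups still on C3.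

The step drawn here, read from left to right, is a 1,3-dipolar cycloaddition of a nitrile oxide to a thiocarbonyl group.

The saddle point and the minima on both sides were optimised at B3LYP-D3(BJ)/def2-SVP in the gas phase, and at the saddle point the reacting atoms form a ring of five atoms. Every other level discussed below is a single point on those geometries. Two questions stay open at this stage. How high is the barrier at the level of the geometry, and how far does its number differ at the other levels?

For what follows, unless the sentence names something else, read every energy as electronic energy at B3LYP-D3(BJ)/def2-SVP in the gas phase and every barrier as measured from the separated molecules. The saddle point lies at a barrier that comes to 1.1 kcal/mol above the separated molecules, in electronic energy at B3LYP-D3(BJ)/def2-SVP in the gas phase. A second starting point is available in the complex of the two partners, and from there the step has a barrier that comes to 7.6 kcal/mol above the complex of the two partners, in electronic energy at B3LYP-D3(BJ)/def2-SVP in the gas phase. Counted from the complex of the two partners the barrier in electronic energy at B3LYP-D3(BJ)/def2-SVP in the gas phase is 6.5 kcal/mol higher than counted from the separated molecules. The depth of the complex is no sharp number here: in a double-zeta basis close partners borrow each other's basis functions, and that lowers both the complex and the transition state by a few kcal/mol against the separated molecules.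

What separates the two sides of the step? The calculation places between them a reaction energy of -39.2 kcal/mol between the separate, relaxed molecules of the two sides, in electronic energy at B3LYP-D3(BJ)/def2-SVP in the gas phase.

The next level to examine is ωB97X-D/def2-SVP, which keeps the basis set of the geometry's own level and changes the functional. On the same structures, the saddle point now stands at a barrier that comes to 5.3 kcal/mol above the separated molecules, in electronic energy at ωB97X-D/def2-SVP//B3LYP-D3(BJ)/def2-SVP in the gas phase. In electronic energy in the gas phase, the change from B3LYP-D3(BJ)/def2-SVP to ωB97X-D/def2-SVP//B3LYP-D3(BJ)/def2-SVP raises the barrier, counted from the separated molecules, by 4.2 kcal/mol. The two sides of the step are here separated by a reaction energy of -44.7 kcal/mol between the separate, relaxed molecules of the two sides, in electronic energy at ωB97X-D/def2-SVP//B3LYP-D3(BJ)/def2-SVP in the gas phase.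

The last level retains that functional and changes the basis set. Its single point yields a barrier that comes to 6.4 kcal/mol above the separated molecules, in electronic energy at ωB97X-D/6-311+G(d,p)//B3LYP-D3(BJ)/def2-SVP in the gas phase. In electronic energy in the gas phase, the change from B3LYP-D3(BJ)/def2-SVP to ωB97X-D/6-311+G(d,p)//B3LYP-D3(BJ)/def2-SVP raises the barrier, counted from the separated molecules, by 5.3 kcal/mol. For the two sides of the step, the same single points yield a reaction energy of -43.3 kcal/mol between the separate, relaxed molecules of the two sides, in electronic energy at ωB97X-D/6-311+G(d,p)//B3LYP-D3(BJ)/def2-SVP in the gas phase.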